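How high is the barrier of the step `Clc1cccc([C:5]([CH:3]=[C:6]=[O:7])=[O:9])c1.C[C:8](C(F)(F)F)=[O:4]>>C[C@:8]1(C(F)(F)F)[O:9][C:5](c2cccc(Cl)c2)=[CH:3][C:6](=[O:7])[O:4]1`, and what does its transition state look like?

The forecaster could see only the drawn structures, the bonds that change, the level and the medium; it could see no number of the calculation. The step drawn here, read from left to right, is a [4+2] cycloaddition of an alpha-oxoketene with a carbonyl compound to a 1,3-dioxin-4-one. Partner A is `[O:7]=[C:6]=[CH:3][C:5](=[O:9])c1cccc(Cl)c1`, which bears C3, C5, C6, O7 and O9, and partner B is `C[C:8](=[O:4])C(F)(F)F`, which bears O4 and C8.

The drawing can be read as follows. In partner A the ketene unit of C3, C6 and O7 is attached at C3 to the carbonyl carbon C5, and C5 also holds O9 and the chlorophenyl ring. Partner B is a ketone: C8 holds O4, a methyl group and the trifluoromethyl group. O9-C8 forms, and C6-O4 forms. C5-C3 rises to a double bond. O9-C5 drops to a single bond, C3-C6 drops to a single bond and C8-O4 drops to a single bond. O7 stays on C6 as a carbonyl oxygen. The product holds a six-membered ring with two oxygen atoms. Its ring atoms run C8, O9, C5, C3, C6, O4 and back to C8.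

The forecaster reasoned that C6 was the most electrophilic site of partner A. It thought that O4 was the best nucleophile of partner B, even with the trifluoromethyl group drawing density from it. It argued that the same group would make C8 strongly electrophilic and ready for attack by O9. The forecaster concluded that the contact between O4 and C6 would lead and that O9-C8 would stay long. The forecaster inferred a distance for each forming bond from that ordering. It expected the transition state to be central on the path. The forecaster inferred a figure for the barrier above the complex from the reactivity of the ketene and the activation of the ketone at carbon.

Geometry comes first. The optimised saddle point has a C6-O4 distance of 2.05 Å at the transition state. The forecast of 1.80 Å for C6-O4 came out 0.25 Å too short. For the second forming bond, the computed structure has an O9-C8 distance of 2.05 Å. The forecast of 2.35 Å for O9-C8 came out 0.30 Å too long. The ring of the product has an O9-C8 distance of 1.42 Å at the product end of the path and a C6-O4 distance of 1.39 Å.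

Distances alone leave open how much bonding has developed. Charges are IAO charges and bond orders are Wiberg bond orders in the IAO basis, at B3LYP-D3(BJ)/def2-SVP. In these terms the saddle point carries O9-C8 with a bond order of 0.23 at the transition state and C6-O4 with a bond order of 0.23. Among the bonds of the two partners, the same structure has C5-C3 with a bond order of 1.23, O9-C5 with a bond order of 1.54 and C3-C6 with a bond order of 1.42. The remaining two are C8-O4 with a bond order of 1.62 and O7-C6 with a bond order of 2.08.

Charges at the ends of the new bonds come next. The oxygen of partner A has -0.48 e on O9 at the reactant end of the path and -0.44 e on O9 at the transition state. Its carbon counterpart in partner B has 0.36 e on C8 at the reactant end of the path and 0.38 e on C8 at the transition state. At the other new bond, the calculation has -0.38 e on O4 at the reactant end of the path and -0.42 e on O4 at the transition state. The ketene carbon has 0.52 e on C6 at the reactant end of the path and 0.51 e on C6 at the transition state.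

The course of the path is the next question. The path has a single stage, and along the path O9-C8 and C6-O4 change together. At the transition state, O9-C8 and C6-O4 are about equally far along, with a synchronicity of 0.98 at the transition state. O9-C8 has covered 24% of the way to its product bond order at the transition state, and C6-O4 has covered 23% of the way to its product bond order. The two forming bonds have made 24% of their change in bond order on average. The blind forecast that the transition state would be central does not hold: the transition state is early.

Energies remain. The level is ωB97M-V/def2-TZVP//B3LYP-D3(BJ)/def2-SVP in the gas phase and the energies are given in free energy (low modes after Grimme, 1 atm), unless something else is named; a barrier is counted from the complex of the two partners. Turning to the frontier orbitals of the separate molecules, partner A has the HOMO of partner A at -7.1 eV at B3LYP-D3(BJ)/def2-SVP and the LUMO of partner A at -2.1 eV at B3LYP-D3(BJ)/def2-SVP. Partner B has the HOMO of partner B at -7.9 eV at B3LYP-D3(BJ)/def2-SVP and the LUMO of partner B at -1.7 eV at B3LYP-D3(BJ)/def2-SVP. Across the pair, the gap from the HOMO of partner B to the LUMO of partner A at B3LYP-D3(BJ)/def2-SVP, 5.8 eV, is larger than the gap from the HOMO of partner A to the LUMO of partner B at B3LYP-D3(BJ)/def2-SVP, 5.4 eV.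

Reaching the saddle-point geometry has its price. The first molecule requires 12.6 kcal/mol of electronic energy to distort partner A into its transition-state shape at B3LYP-D3(BJ)/def2-SVP in the gas phase. The second requires 5.5 kcal/mol of electronic energy to distort partner B into its transition-state shape at B3LYP-D3(BJ)/def2-SVP in the gas phase. Against these stands an electronic interaction energy of -22.3 kcal/mol between the two distorted partners at the transition state at B3LYP-D3(BJ)/def2-SVP in the gas phase. The step as a whole comes with a reaction energy of -17.4 kcal/mol in free energy (low modes after Grimme, 1 atm) between the minima at the two ends of the path at ωB97M-V/def2-TZVP//B3LYP-D3(BJ)/def2-SVP in the gas phase.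

That leaves the barrier itself. On the geometries optimised at B3LYP-D3(BJ)/def2-SVP, the saddle point's and those of the minima on both sides, the barrier in free energy (low modes after Grimme, 1 atm) above the complex of the two partners in the gas phase comes to 7.8 kcal/mol at B3LYP-D3(BJ)/def2-SVP, 9.3 kcal/mol at B3LYP/6-31G(d), 6.8 kcal/mol at PBE0-D3(BJ)/def2-SVP, 10.5 kcal/mol at ωB97X-D/def2-SVP and 11.7 kcal/mol at ωB97M-V/def2-TZVP. The blind forecast of 17.0 kcal/mol for the barrier in free energy (low modes after Grimme, 1 atm) above the complex of the two partners at ωB97M-V/def2-TZVP//B3LYP-D3(BJ)/def2-SVP in the gas phase came out 5.3 kcal/mol too high.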